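Student: How close did the blind forecast for this step come to the calculated transition state?

Tutor: Begin with what the forecaster could see, and what it could not. It saw the structures, the bonds that change, the level, the medium and what was asked. It saw no number of the calculation, neither an energy nor a length.

The step runs `[CH:6]#[N+:5][CH2-:4].CC(C)OC[C:3]#[CH:8]>>CC(C)OC[C:3]1=[CH:8][CH2:4][N:5]=[CH:6]1`. The step drawn here, read from left to right, is a 1,3-dipolar cycloaddition of a nitrile ylide to an alkyne. Partner A is `[CH:6]#[N+:5][CH2-:4]`, which bears C4, N5 and C6, and partner B is `[CH:8]#[C:3]COC(C)C`, which bears C3 and C8.

Read the drawing slowly. In partner A, N5 carries a positive formal charge and is triply bonded to C6, a carbon with one hydrogen. C4 is the methylene end on N5, with a negative formal charge. In partner B, C3 bears the chain with the isopropyl ether oxygen, and C8 is the terminal alkyne carbon with its hydrogen. Two bonds form in the step, C6-C3 and C4-C8, and C3-C8 and N5-C6 each drop to a double bond. The product is a five-membered ring.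

Now the forecaster's reasoning. The forecaster reasoned that the methylene end C4 would hold a high-lying occupied orbital and would attack the alkyne as a nucleophile. The forecaster judged that the terminal carbon C8 would be the better acceptor. The forecaster expected a short C4-C8 contact and a longer C6-C3 contact at the transition state. The forecaster argued that two strong new bonds and a conjugated ring would make the reaction strongly exothermic, and that the transition state would therefore lie early. The forecaster judged that the barrier in free energy would combine an electronic part with a large entropic penalty for bringing two molecules together.

Let us take the calculation in the order a reader of the structures would ask: the geometry of the saddle point, how far the bonds have come, then the energy.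

The optimised saddle point has a single imaginary frequency of 396i cm-1. Along the path the bonds change in one stage. At this point the contact from the methylene end to the terminal alkyne carbon comes out as C4-C8 measuring 2.43 Å at the transition state. The forecast of 2.20 Å for C4-C8 was 0.23 Å too short. The contact at the internal alkyne carbon appears in the same structure as C6-C3 measuring 2.46 Å. As to this second contact, the forecast of 2.60 Å for C6-C3 was 0.14 Å too long, which counts as a hit. The far end of the path, for comparison, has C6-C3 measuring 1.48 Å at the product end of the path and C4-C8 measuring 1.50 Å.

Distances are one measure, and bond orders are another. By bond order is meant the Wiberg bond order in the IAO basis, by charge the IAO charge, at B3LYP-D3(BJ)/def2-SVP. The new bonds stand at a C6-C3 bond order of 0.20 at the transition state and a C4-C8 bond order of 0.22. Inside the partners, the same structure has a C3-C8 bond order of 2.64 and an N5-C4 bond order of 1.48. How far has each new bond come? C6-C3 has made 18% of its change in bond order, and C4-C8 has made 21% of its change in bond order. The two forming bonds have made 20% of their change in bond order on average. The blind forecast that the transition state would be early holds: the transition state is early.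

That leaves the energy. What follows is free energy (low modes after Grimme, 1 M) at ωB97M-V/def2-TZVP on geometries from B3LYP-D3(BJ)/def2-SVP in the gas phase wherever nothing else is named, with each barrier counted from the separated molecules. Bringing the partners into their shapes at the saddle point costs energy, and the electronic distortion energy of partner A at B3LYP-D3(BJ)/def2-SVP in the gas phase, 10.0 kcal/mol, is larger than that of partner B, 6.0 kcal/mol. The 10.0 kcal/mol of electronic energy to distort partner A, the 6.0 kcal/mol of electronic energy to distort partner B and the electronic interaction energy of -11.3 kcal/mol between them add up to the barrier of 4.7 kcal/mol in electronic energy above the separated molecules at B3LYP-D3(BJ)/def2-SVP in the gas phase. For the whole step, the calculation has a reaction energy in free energy (low modes after Grimme, 1 M) between the separate, relaxed molecules of the two sides at ωB97M-V/def2-TZVP//B3LYP-D3(BJ)/def2-SVP in the gas phase that comes to -78.9 kcal/mol. A continuum medium can also be placed around the structures. Going from the gas phase to the SMD (solvation model based on density) continuum model of acetonitrile at B3LYP-D3(BJ)/def2-SVP, in electronic energy, raises the barrier, counted from the separated molecules, by 1.3 kcal/mol. Going from the gas phase to the SMD (solvation model based on density) continuum model of toluene at B3LYP-D3(BJ)/def2-SVP, in electronic energy, moves the barrier, counted from the separated molecules, by 0.6 kcal/mol, which counts as about the same.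

Now the barrier in free energy, level by level. With the saddle point and the minima on both sides kept as optimised at B3LYP-D3(BJ)/def2-SVP, the barrier in free energy (low modes after Grimme, 1 M) above the separated molecules in the gas phase comes to 15.9 kcal/mol at B3LYP-D3(BJ)/def2-SVP, 14.2 kcal/mol at B3LYP-D3(BJ)/6-31G(d), 18.6 kcal/mol at M06-2X/def2-TZVP, 18.1 kcal/mol at ωB97X-D/def2-SVP and 18.1 kcal/mol at ωB97M-V/def2-TZVP. The blind forecast of 24.0 kcal/mol for the barrier in free energy (low modes after Grimme, 1 M) above the separated molecules at ωB97M-V/def2-TZVP//B3LYP-D3(BJ)/def2-SVP in the gas phase was 5.9 kcal/mol too high.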